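What does the step `COc1cccc([C:3]#[N+:9][CH2-:2])c1.N#CC[N:5]=[CH2:7]>>COc1cccc([C:3]2=[N:9][CH2:2][N:5](CC#N)[CH2:7]2)c1` do to its atoms, and how far apart do its two reaction energies stand?

Start at the reacting atoms of the molecule on the left. C3 carries a phenyl ring with a methoxy group in the meta position, and it is triple-bonded to N9. N9 bears a positive formal charge, and its other partner, C2, is a methylene carbon with a negative formal charge. In the molecule on the right, N5 carries a cyanomethyl group and is double-bonded to C7, a bare methylene end with two hydrogens and no other substituent.

As drawn, from left to right, this step is a 1,3-dipolar cycloaddition of a nitrile ylide to an imine.

Now read across the arrow. The imine's carbon pairs with the ylide's aryl-bearing carbon, and C3-C7 forms. The imine's nitrogen pairs with the ylide's methylene carbon, and C2-N5 forms. Two bonds form in the same step, and C7-N5 drops to a single bond. The carbon-nitrogen triple bond of the ylide is drawn as a double bond on the product side. The formal charges on N9 and C2 are gone from the drawing, and the product is neutral at every atom. The product is one molecule with a five-membered ring of three carbons and two nitrogens. N5 now has a ring bond to each of the methylene carbons C2 and C7.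

Both reaction energies are taken between the separate, relaxed molecules of the two sides, the reactant side's energy being taken off the product side's; the geometries, the harmonic frequencies and the energies all come from one level, B3LYP-D3(BJ)/def2-SVP in the gas phase; in this class two molecules become one; each species counts as an ideal gas at 1 atm, 298.15 K; what is called the entropy term is minus the temperature times the change of entropy: plus where entropy is lost, minus where it is gained. For this step the calculation gives a reaction energy of -67.1 kcal/mol in electronic energy and of -47.6 kcal/mol in free energy: its correction is +19.5 kcal/mol. +15.0 kcal/mol is the entropy term by itself: two freely moving molecules have become one, which trades translation and rotation for vibration; zero-point energy and thermal enthalpy make up the other +4.5 kcal/mol of the correction. Class aside, over 30,148 computed steps in which two molecules become one, none larger than 28 non-hydrogen atoms, the median correction is +18.1 kcal/mol, four in five from +16.0 kcal/mol to +19.8 kcal/mol; for a step whose class is not counted, that gives the rule by the count of molecules: electronic reaction energy plus 18.1 kcal/mol, margin 2.1 kcal/mol. That margin comes from the classes counted, most of them cycloadditions, and does not hold for every class: many steps that join two molecules add only about 15 kcal/mol. Taken by itself, this class has 46 counted steps with a median correction of +19.3 kcal/mol, and +18.7 kcal/mol to +20.1 kcal/mol holds four in five; this step's own correction lies inside that range. To estimate the reaction energy in free energy of a further step of this class, add 19.3 kcal/mol to its electronic reaction energy and allow a margin of 0.8 kcal/mol, and at least four in five of the counted corrections lie that near the median; such a margin covers the correction alone and says nothing of how accurate either reaction energy is. Worked on this step, the rule by the count of molecules gives -49.0 kcal/mol; the calculation has -47.6 kcal/mol; the two lie 1.4 kcal/mol apart, inside the count's margin of 2.1 kcal/mol. The class's rule, worked likewise: -67.1 kcal/mol plus 19.3 kcal/mol gives -47.8 kcal/mol, and that lies 0.2 kcal/mol from the computed -47.6 kcal/mol, inside the class's margin of 0.8 kcal/mol; on this step the class's rule is the closer of the two.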